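The bonds that have to be broken and made are those between the labelled atoms of `N#C[C:10]1=[C:1](C#N)[C@H:6]2[CH2:4][CH2:11][C@@H:5]1[CH:9]=[C:7]2c1ccc(Cl)cc1>>N#C[c:10]1[c:1](C#N)[cH:6][c:7](-c2ccc(Cl)cc2)[cH:9][cH:5]1.[CH2:4]=[CH2:11]`. The step drawn here, read from left to right, is a retro-Diels-Alder loss of an alkene from a bicyclooctadiene to an arene. Two bonds break: C6-C4 and C5-C11. In the reactant, C5 and C6 are the bridgehead carbons of the bicyclic skeleton; each bears one hydrogen, and each is drawn as a stereocentre. Three bridges of two carbons each join them. One bridge is C11-C4, two methylene groups linked by a single bond, with C4 joined to C6 and C11 joined to C5. Another bridge is the double bond C1-C10, with one cyano group on C1 and one on C10; C1 is joined to C6, and C10 is joined to C5. The remaining bridge is the double bond C9-C7: C9 bears one hydrogen and is joined to C5, whereas C7 bears the para-chlorophenyl group and is joined to C6. The six carbons C1, C10, C5, C9, C7 and C6 make up a six-membered ring of the reactant, and this ring stays intact. No link between two unconnected atoms has to be made: each new feature is a change in the order of a bond already drawn. C11-C4 rises to a double bond, and its two carbons leave as the alkene, each with its two hydrogens. In the ring, C6-C1, C6-C7, C10-C5 and C5-C9 gain double-bond character, while C1-C10 and C9-C7 drop from double bonds to ring bonds of the arene. New in the product is this benzene ring: C5, C6 and C9 each bear one hydrogen, C1 and C10 bear adjacent cyano groups, and C7 bears the para-chlorophenyl group, para to the cyano group on C10 and meta to the one on C1. Counted from the reactant at its lowest located minimum; in this class one molecule passes through the saddle point; all at B3LYP-D3(BJ)/def2-SVP, geometries and harmonic frequencies too, as an ideal gas at 298.15 K and 1 atm. From electronic to Gibbs free energy a barrier adds three changes: zero-point energy, thermal enthalpy, and entropy times minus the temperature. A correction of -3.1 kcal/mol leads from 30.9 kcal/mol in electronic energy to 27.8 kcal/mol in free energy. One molecule keeps its translation and nearly all its rotation: the entropy term alone comes to -0.5 kcal/mol. Four in five of 113 counted reactions of the class show a correction from -3.4 kcal/mol to -2.7 kcal/mol, median -3.0 kcal/mol; here it lies inside that range. What to try on a further reaction of the class: take off 3.0 kcal/mol, allow a margin of 0.4 kcal/mol; at least four cases in five stayed inside that. What the median correction gives here, 27.9 kcal/mol, misses the computed 27.8 kcal/mol by 0.1 kcal/mol: inside the margin.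

How often such an estimate holds was counted on some computed cases of the class; for further cases it may hold less often.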